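`CC(C)O[C@@H:8]1[CH2:2][CH2:9][C:7]1=O`

An isopropoxy group sits on C8, and C8 is bonded to the carbonyl carbon C7. The other two ring atoms, C2 and C9, are methylene carbons. The ring is four-membered: the reactant is the cyclobutanone `CC(C)O[C@@H:8]1[CH2:2][CH2:9][C:7]1=O`. Two ring bonds break, C8-C2 and C9-C7. C8-C7 rises to a double bond, and so does C2-C9. What remains is the ketene `CC(C)OC=C=O` and ethylene `C=C`. One molecule becomes two. I want two answers: how high the climb is, and what the split costs.

Here is how a forecaster working from the structures alone went about it. The forecaster reasoned that C8 would take on electron deficiency as C8-C2 lengthened. The oxygen lone pair should delocalize into that deficiency. The carbonyl at C7 should draw off the partial negative charge. The forecaster judged that this push-pull pattern would put the barrier below that of the unsubstituted ketone. The forecaster argued that trading two sigma bonds for two pi bonds would leave the split costing energy. It expected the product pair to lie above the ketone.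

Now I fix my terms: barriers are counted from the reactant at its lowest located minimum; unless something else is named they are given in electronic energy, in the gas phase, at ωB97M-V/def2-TZVP//B3LYP-D3(BJ)/def2-SVP. I start with the bare climb. The calculation gives a 51.1 kcal/mol barrier in electronic energy above the reactant at its lowest located minimum at ωB97M-V/def2-TZVP//B3LYP-D3(BJ)/def2-SVP in the gas phase. The blind forecast of 52.0 kcal/mol for the barrier in electronic energy above the reactant at its lowest located minimum at ωB97M-V/def2-TZVP//B3LYP-D3(BJ)/def2-SVP in the gas phase was 0.9 kcal/mol too high, which counts as a hit.

That is one number for this saddle point, and I go on to the others, one kind of energy at a time. The zero-point term comes first. Going from electronic energy to electronic energy with zero-point energy at B3LYP-D3(BJ)/def2-SVP in the gas phase lowers the barrier, counted from the reactant at its lowest located minimum, by 2.6 kcal/mol. On the same footing I write down a 48.5 kcal/mol barrier in electronic energy with zero-point energy above the reactant at its lowest located minimum at ωB97M-V/def2-TZVP//B3LYP-D3(BJ)/def2-SVP in the gas phase. Enthalpy is next, and here I note a 49.0 kcal/mol barrier in enthalpy above the reactant at its lowest located minimum at ωB97M-V/def2-TZVP//B3LYP-D3(BJ)/def2-SVP in the gas phase. Then free energy. Going from electronic energy to free energy (harmonic, 1 atm) at B3LYP-D3(BJ)/def2-SVP in the gas phase lowers the barrier, counted from the reactant at its lowest located minimum, by 3.2 kcal/mol. With the full correction I arrive at a 47.9 kcal/mol barrier in free energy (harmonic, 1 atm) above the reactant at its lowest located minimum at ωB97M-V/def2-TZVP//B3LYP-D3(BJ)/def2-SVP in the gas phase.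

The low modes need a word. Grimme's treatment places each vibration's entropy between that of a harmonic oscillator and that of a free rotor, the softer the vibration the closer to the rotor, while zero-point energy and enthalpy stay harmonic. Applying it, I get a 48.0 kcal/mol barrier in free energy (low modes after Grimme, 1 atm) above the reactant at its lowest located minimum at ωB97M-V/def2-TZVP//B3LYP-D3(BJ)/def2-SVP in the gas phase.

I take the standard state last. The harmonic treatment there stands at a 47.9 kcal/mol barrier in free energy (harmonic, 1 M) above the reactant at its lowest located minimum at ωB97M-V/def2-TZVP//B3LYP-D3(BJ)/def2-SVP in the gas phase. The Grimme treatment stands at a 48.0 kcal/mol barrier in free energy (low modes after Grimme, 1 M) above the reactant at its lowest located minimum at ωB97M-V/def2-TZVP//B3LYP-D3(BJ)/def2-SVP in the gas phase.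

That settles the climb, and I turn to the cost of the split. For the two products apart, the calculation arrives at a reaction energy in electronic energy between the separate, relaxed molecules of the two sides at ωB97M-V/def2-TZVP//B3LYP-D3(BJ)/def2-SVP in the gas phase that comes to 38.9 kcal/mol. On this second question, the blind forecast of 20.0 kcal/mol for the reaction energy in electronic energy between the separate, relaxed molecules of the two sides at ωB97M-V/def2-TZVP//B3LYP-D3(BJ)/def2-SVP in the gas phase was 18.9 kcal/mol too low.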